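`COC[CH2:6][OH:7].C[N:5]=[CH2:3]>>COC[CH:6]=[O:7].C[NH:5][CH3:3]`

`Fc1cc(F)cc([CH2:6][OH:7])c1.C[N:5]=[CH2:3]>>Fc1cc(F)cc([CH:6]=[O:7])c1.C[NH:5][CH3:3]`

Read from left to right, both reactions drawn here are of one class: each is an uncatalysed transfer of two hydrogens from an alcohol to an imine.

The single change between the two reactions is the group on C6: the methoxymethyl member carries a methoxymethyl group there, the 3,5-difluorophenyl member a 3,5-difluorophenyl group. In the methoxymethyl member, C6 is bonded to a methylene carbon, and that carbon to an ether oxygen that bears a methyl group. In the 3,5-difluorophenyl member, C6 is bonded to a benzene ring, with fluorine on the two ring carbons meta to that attachment. Each alcohol is primary: C6 bears O7, H6 and one further hydrogen, and O7 bears H7. The partner in both members is the same imine, in which the methylene end C3 is double-bonded to N5, and N5 bears a methyl group. H6-C6 breaks and H6-C3 forms; O7-H7 breaks and H7-N5 forms. In the same step, C6-O7 rises to a double bond and C3-N5 drops to a single bond. The changed group sits directly on C6, a reacting atom that gives up its bond to H6. The products are an aldehyde, with each member's group on its carbonyl carbon C6, and dimethylamine, the same in both members.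

A barrier means, for both members, the height above the separated molecules; gaps of 1.0 kcal/mol or less are left uncalled; the numbers compared are barriers at B3LYP-D3(BJ)/def2-SVP in the gas phase; no structure is optimised anew for the other kind of energy: geometries and harmonic frequencies are those of B3LYP-D3(BJ)/def2-SVP; a free energy here means 298.15 K and an ideal gas at 1 atm for every molecule; at the saddle point the two molecules move as one: of two molecules' translation and rotation only one molecule's is left, and the free energy counts that loss where the electronic energy does not.

For the methoxymethyl member the barrier in electronic energy is 19.7 kcal/mol, for the 3,5-difluorophenyl member it is 15.4 kcal/mol; the 3,5-difluorophenyl member's is the lower by 4.3 kcal/mol.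

In free energy, the methoxymethyl member has a barrier of 28.9 kcal/mol and the 3,5-difluorophenyl member one of 25.1 kcal/mol; the 3,5-difluorophenyl member's is the lower by 3.8 kcal/mol.

The barriers move by +9.2 kcal/mol for the methoxymethyl member and by +9.7 kcal/mol for the 3,5-difluorophenyl member between electronic energy and free energy; the gap between the two, counted as the 3,5-difluorophenyl member's barrier less the methoxymethyl member's, changes from -4.3 kcal/mol to -3.8 kcal/mol, by 0.5 kcal/mol.

For the 192 pairs counted in this class, which 189 reactions make up, 10.4 kcal/mol is the median size of a barrier's move and 0.4 kcal/mol that of a gap's; eight of ten gaps move by 1.0 kcal/mol or less; the order that is called in electronic energy, in 103 pairs, stands in free energy in 88, is turned round in none and is too close to call in 15; this pair is among those counted.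

Should a further pair of this class come up, what the gap is in electronic energy serves as the estimate in free energy, and eight of ten stay within 1.0 kcal/mol of that; a single barrier is another matter: its median move, 10.4 kcal/mol, is at least twice the gap's, 0.4 kcal/mol; what is counted is what the change of the kind of energy does to a pair's gap, not the error of the harmonic treatment.

This pair's own move of the gap, 0.5 kcal/mol, lies within the 1.0 kcal/mol that covers eight cases of ten; the 3,5-difluorophenyl member has the lower barrier in electronic energy and in free energy alike: the order holds.

How often such an estimate holds was counted on some computed cases of the class; for further cases it may hold less often.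

With the geometries unchanged, a better level, ωB97M-V/def2-TZVP, gives electronic barriers of 30.0 kcal/mol for the methoxymethyl member and 26.2 kcal/mol for the 3,5-difluorophenyl member.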